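For the reaction `C/[N:5]=[N+:9](\C)[N-:2]c1ccc(Br)cc1.Cl[C:6]#[CH:1]>>C[N:5]1[N:9](C)[N:2](c2ccc(Br)cc2)[C:6](Cl)=[CH:1]1`, which bonds change between which atoms, how far and which way is its barrier corrected, and what margin belongs to a further reaction of the same class?

The step drawn here, read from left to right, is a 1,3-dipolar cycloaddition of an azimine to an alkyne.

The azimine `C/[N:5]=[N+:9](\C)[N-:2]c1ccc(Br)cc1` is an open chain of three nitrogens. N5, at one end, carries a methyl group and is drawn with a double bond to the middle nitrogen, N9. N9 carries the second methyl group and a formal positive charge. N2, at the other end, is joined to N9 by a single bond, carries a formal negative charge and bears a phenyl ring with bromine at the para position. The alkyne `[CH:1]#[C:6]Cl` has two carbons joined by a triple bond: C6 carries chlorine and C1 carries hydrogen. Both partners have two different ends. In the step as drawn, the methyl-bearing N5 meets the hydrogen-bearing C1, and the aryl-bearing N2 meets the chlorine-bearing C6.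

Two bonds form, N5-C1 and N2-C6, and no bond breaks. N5-N9 drops to a single bond. C1-C6 goes from a triple to a double bond. N9-N2 is drawn single on both sides of the arrow. What is new in the product `C[N:5]1[CH:1]=[C:6](Cl)[N:2](c2ccc(Br)cc2)[N:9]1C` is a five-membered ring of three nitrogens and two carbons, with C1-C6 as its one double bond and no formal charge on N9 or N2. N5 now bears C1 beside its methyl group, N2 bears C6 beside its aryl ring, C6 keeps its chlorine and C1 keeps its hydrogen.

B3LYP-D3(BJ)/def2-SVP, gas phase, for energies, geometries and harmonic frequencies alike; in this class two molecules meet at the saddle point, and both barriers count from the separated molecules. Vibrations keep half a quantum each even at absolute zero: the zero-point energy; its change on the way to the saddle point goes into the barrier. 11.8 kcal/mol in electronic energy, 12.4 kcal/mol with zero-point energy: a correction of +0.6 kcal/mol. In the 338 reactions counted for this class the median correction is +1.0 kcal/mol, four in five from +0.7 kcal/mol to +1.3 kcal/mol. Among these reactions a correction of +1.0 kcal/mol brought the electronic barrier to the one with zero-point energy, within a margin of 0.3 kcal/mol, in at least four cases in five. This reaction's own sum, 12.8 kcal/mol, misses the computed 12.4 kcal/mol by 0.4 kcal/mol: outside the margin.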